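Start with the groups at the reacting atoms in the drawing: `C=C[C:9]#[N+:2][O-:4].C/[CH:5]=[CH:8]/C=O>>C=C[C:9]1=[N:2][O:4][C@@H:8](C=O)[C@@H:5]1C`. A vinyl group sits on C9, a methyl group on C5 and an aldehyde group on C8, and C5 and C8 each carry one hydrogen. As drawn, from left to right, this step is a 1,3-dipolar cycloaddition of a nitrile oxide to an alkene.

The left-hand molecule, `C=C[C:9]#[N+:2][O-:4]`, is the nitrile oxide: C9 is triple-bonded to N2, N2 carries the formal positive charge, and the O4 bonded to it carries the formal negative charge. The right-hand molecule, `C/[CH:5]=[CH:8]/C=O`, is an aldehyde whose carbon-carbon double bond, C5-C8, is drawn trans. The product, `C=C[C:9]1=[N:2][O:4][C@@H:8](C=O)[C@@H:5]1C`, is an uncharged five-membered ring made up of C9, N2, O4, C8 and C5. Two bonds are new on the product side. C9-C5 forms between the carbon of the nitrile oxide and the alkene carbon with the methyl group. O4-C8 forms between the oxygen of the nitrile oxide and the alkene carbon with the aldehyde group. C5-C8 drops to a single bond. C9-N2, drawn triple in the nitrile oxide, is drawn double in the ring. C5 and C8 are both drawn as stereocentres in the product.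

Only the level of the energy changes: the geometries are those of B3LYP-D3(BJ)/def2-SVP; the energies are electronic, in the gas phase; a reaction energy is the difference between the separate, relaxed molecules of the two sides. The reaction energy of this step is -37.7 kcal/mol at B3LYP-D3(BJ)/def2-SVP, -45.6 kcal/mol at ωB97M-V/def2-TZVP: the reaction energy shifts by -7.9 kcal/mol. Among the 1,539 steps counted for this class, the same change of level shifts the reaction energy by -7.2 kcal/mol in the median, by -9.6 kcal/mol to -5.8 kcal/mol in eight of ten; this step, one of those counted, lies inside that span. On a further step of the class, the estimate of the reaction energy at ωB97M-V/def2-TZVP is the value at B3LYP-D3(BJ)/def2-SVP less 7.2 kcal/mol, with a margin of 2.4 kcal/mol, that span's farthest reach from its median; that margin is on the change of level alone. Worked on this step, -37.7 kcal/mol less 7.2 kcal/mol makes -44.9 kcal/mol; at ωB97M-V/def2-TZVP the calculation gives -45.6 kcal/mol; 0.7 kcal/mol apart, inside the margin.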